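Starting with what sits on the reacting atoms in `COc1ccc([C:2]2=[CH:8][O:6][C@@H:7]2C)cc1>>COc1ccc(/[C:2]([CH:8]=[O:6])=[CH:7]\C)cc1`: C2 carries a para-methoxyphenyl group, C8 carries one hydrogen, C7 carries one hydrogen and a methyl group, and O6 has just its two ring bonds. As drawn, from left to right, this step is a four-electron ring opening of a 2H-oxete.

The reactant is built on a four-membered ring with one oxygen and one carbon-carbon double bond. Going round that ring: C2 is double-bonded to C8, C8 is single-bonded to O6, O6 to C7, and C7 back to C2. O6 therefore stands between a doubly bonded carbon, C8, and a saturated one, C7, and C7 is the single stereocentre of the molecule. The aryl ring lies outside the four-membered ring, attached at C2, with its methoxy group para to that attachment. Neither the aryl ring nor the methyl group has a bond that changes.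

Every one of the four ring bonds changes. O6-C7 breaks, so the ring opens. O6-C8 rises to a double bond, C2-C7 rises to a double bond, and C8-C2 drops to a single bond. No atom enters or leaves, and no hydrogen moves: reactant and product are isomers.

The product is an open-chain aldehyde: C8 and O6 now form the aldehyde group, attached to C2. C7 is now an alkene carbon and the stereocentre is gone. As drawn, the methyl group on C7 and the aryl group on C2 stand cis across the new double bond.

On geometries from B3LYP-D3(BJ)/def2-SVP throughout: electronic energies in the gas phase, with barriers from the reactant at its lowest located minimum. This step's barrier reads 24.4 kcal/mol at B3LYP/def2-SVP and 23.8 kcal/mol at B3LYP-D3(BJ)/def2-SVP, a move by -0.6 kcal/mol. Its class, 206 steps computed alike, has a median of -0.5 kcal/mol for that change, with eight of ten from -0.9 kcal/mol to 0.0 kcal/mol: this step lies inside that span. The class's median move, -0.5 kcal/mol, is small: what counts on a next step of this class computed alike is the allowance: the barrier at B3LYP/def2-SVP with the median added came within 0.5 kcal/mol of the barrier at B3LYP-D3(BJ)/def2-SVP in eight of ten or more of these steps. For this step too the sum came within the allowance: 23.9 kcal/mol, 0.1 kcal/mol from its barrier at B3LYP-D3(BJ)/def2-SVP.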